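How high does the barrier lie? I turn to the drawing.

`[Pd+:2]<-1(<-[P:6](c2ccccc2[P:5]1(C)C)(C)C)[C@@H:4](C(=O)OC)[CH2:1]c1c(cc(c(c1)S(=O)(=O)Nc1sccn1)F)NCC1CNC1>>[PdH+:2]<-1<-2(<-[P:5](C)(c3ccccc3[P:6]2(C)C)C)<-[CH:1](c2cc(S(=O)(Nc3sccn3)=O)c(cc2NCC2CNC2)F)=[CH:4]1C(OC)=O`

What happens here is a beta-hydride elimination at cationic palladium. I note where my numbers come from before anything else. Both energies and geometries stem from the neural network potential OrbMol v2. Now I read what sits on the metal. At the start Pd2 bears bis(dimethylphosphino)benzene. At the start H1 and C1 are held by Pd2 in an agostic contact that is not drawn. By the drawing, Pd2-H1 forms, and C1-H1 breaks; C1 joins Pd2 as part of the bound alkene. The complex holds one positive charge in all, and no counterion was included. I read the groups too. C4 sits on Pd2 and carries a methyl ester. C1 carries H1, a second hydrogen and an aryl ring. That ring has an amino group beside its link to C1, and the nitrogen leads through a methylene to an azetidine ring. Further round sit a fluorine and a sulfonamide, whose nitrogen joins a thiazole ring. Next comes the forecaster's thinking.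

The forecaster saw a note on the starting form, the drawing and the kind of step, and no number. It reasoned that the start was an agostic cation rather than a plain alkyl, with C1-H1 already leaning into the open site on Pd2, so that H1 had only to slide onto the metal while C1 and C4 rotated into a side-on hold, and the barrier ought to be small. It took the rigid benzene-backed diphosphine, with its small bite and strong donation, and the positive charge as help for the metal in accepting a hydride. It thought the amino group on the aryl at C1 would ease the slight positive character there, with the fluorine and sulfonamide partly offsetting this. It judged that the ester on C4 made the alkene electron-poor, a weaker donor to a cationic metal, though the push-pull link between aryl and ester and some back-donation would help. With the hydride opposite a phosphorus, a poor pairing of strong donors, it placed the product a little above the start. A mildly uphill step suggested a product-like saddle, with Pd2-H1 almost a full hydride bond and C1-H1 well stretched.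

Now the calculation. OrbMol v2 aims to copy ωB97M-V/def2-TZVPD; a small network taught at this level on like steps corrected the electronic energies. Electronic energies hold no zero-point energy, and a hydrogen moves in this step. The zero is the starting minimum, in gas-phase electronic energy. My step tops out at a saddle point 6.0 kcal/mol above the start. The barrier is that of one starting conformer. The guess for the barrier, 5.0 kcal/mol, came out 1.0 kcal/mol too low. Counted from the start, the final form is 2.6 kcal/mol higher. For the end minus the start the forecast was 3.0 kcal/mol, 0.4 kcal/mol too high.

I follow the moving hydrogen. C1-H1 runs from 1.18 Å in the starting form to 1.72 Å at the top of the barrier. On C1-H1 at the saddle the forecaster offered 1.45 Å, which is 0.27 Å too short. At the top of the barrier Pd2-H1 is 1.60 Å, in the final form 1.58 Å. On Pd2-H1 in the transition structure the forecaster offered 1.63 Å, which is 0.03 Å too long. Then the carbons. Pd2-C1 is 2.35 Å in the starting form and 2.29 Å at the top of the barrier. Pd2-C4 moves from 2.05 Å through 2.15 Å at the top of the barrier to 2.29 Å. In the starting form C4-C1 is 1.50 Å, at the top of the barrier 1.41 Å, in the final form 1.37 Å. The angle C1-H1-Pd2 goes from 87° at the top of the barrier to 69° in the final form. I check the chelate as well. Pd2-P5 passes from 2.24 Å in the starting form to 2.31 Å at the top of the barrier and to 2.35 Å in the final form. Pd2-P6 moves from 2.33 Å in the starting form to 2.27 Å at the top of the barrier and to 2.22 Å in the final form. On Pd2, C4 lies opposite P6 at the start and the former H1 opposite P5 at the end, and no rearranged form was examined. At the end the two groups on the bound alkene stand on opposite sides of the double bond. I stop at this step. Only this step of the cycle was computed.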